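The reactant `CNC(=O)/[CH:3]=[CH:8]/[O:9][CH2:6]/[CH:2]=[CH:1]/C` is one chain. O9 links two unsaturated pieces. On one side stands the C3-C8 double bond, and C3 carries the N-methyl amide carbonyl. On the other side O9 is bonded to the methylene carbon C6, which is joined to the C2-C1 double bond, and C1 carries a methyl group.

Which bonds must change to reach `CNC(=O)[C@H:3]([C@@H:1](C)[CH:2]=[CH2:6])[CH:8]=[O:9]`? C3-C1 forms and O9-C6 breaks. C8-O9 rises to a double bond, that of an aldehyde, and C6-C2 rises to a double bond at a methylene end. C3-C8 drops to a single bond, and C2-C1 drops to a single bond. The reacting atoms C1, C2, C6, O9, C8 and C3 make a ring of six at the transition state, which has the chair shape, with the amide carbonyl s-cis to the C3-C8 double bond.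

What would one expect from the structures alone? The forecaster reasoned that a shift of this type would pass through a single cyclic transition state with no intermediate. It reasoned that cleavage at oxygen would run ahead of bond making at carbon, on the mistaken premise that the oxygen should steady the positive charge left on the allyl fragment while the carbonyl is partly made; in fact the oxygen leaves that fragment and steadies negative charge on the other, enolate-like one. The forecaster thought that the amide on C3 would sharpen this imbalance. It expected the transition state to stand midway, neither near the reactant nor near the product. The forecaster argued that the amide group and the chair geometry should bring the barrier somewhat under that of the parent ether.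

Before the path is followed, two conventions are needed. For the energies, the level is B3LYP-D3(BJ)/def2-SVP in the gas phase and the energies are given in electronic energy, unless something else is named; a barrier is counted from the minimum at the reactant end of the path. For the bonds, charges are IAO charges and bond orders are Wiberg bond orders in the IAO basis.

Where do the atoms stand at the start of the stretch? The things to look at are the gap between C3 and C1 and the link from O9 to C6: 1% into the stretch of the path in which the bonds change, the electronic energy at B3LYP-D3(BJ)/def2-SVP in the gas phase stands at 13.6 kcal/mol above the minimum at the reactant end of the path; C3-C1 is 2.70 Å long (bond order 0.04), O9-C6 is 1.49 Å long (0.85).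

How high is the top? The path's own summit amounts to a 25.9 kcal/mol barrier in electronic energy above the minimum at the reactant end of the path at B3LYP-D3(BJ)/def2-SVP in the gas phase. On the same geometries the second method yields a 31.6 kcal/mol barrier in electronic energy above the minimum at the reactant end of the path at ωB97M-V/def2-TZVP//B3LYP-D3(BJ)/def2-SVP in the gas phase. On the height, the blind forecast of 27.0 kcal/mol for the barrier in electronic energy above the minimum at the reactant end of the path at B3LYP-D3(BJ)/def2-SVP in the gas phase lies 1.1 kcal/mol over the calculated value and counts as a hit.

Where on the stretch does this summit sit? The transition state lies at 40% of the stretch of the path in which the bonds change. The blind forecast that the transition state would be central holds: judged by how far the bond changes have come, the transition state is central.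

Do the two sigma bonds change as a pair or in turn? O9-C6 reaches half of its change at 33% of the stretch of the path in which the bonds change, and C3-C1 reaches half of its change at 57% of that stretch. As for the sequence, the blind forecast that O9-C6 would change before C3-C1 along the path holds: along the path O9-C6 changes before C3-C1.

Does the path pause anywhere between the two ends? Regarding its shape: the forecast that the path would run in one stage holds: the path runs in one stage.

What remains is the product end, where the same two distances are worth reading again: 96% into the stretch of the path in which the bonds change, the electronic energy at B3LYP-D3(BJ)/def2-SVP in the gas phase stands at 0.6 kcal/mol above the minimum at the reactant end of the path; C3-C1 is 1.66 Å long (bond order 0.88), O9-C6 is 2.52 Å long (0.03).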